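`C[C:4](=O)[NH:8][C@H:7](C)O`

As drawn, C4 is a carbonyl carbon that carries a methyl group and is joined to N8, while C7, the other neighbour of N8, carries a methyl group, a hydroxyl group and H7: `C[C:4](=O)[NH:8][C@H:7](C)O>>[H]/[N:8]=[C:7](\C)O.C[CH:4]=O`. What changes in this step is this: a carbon-hydrogen bond forms, a carbon-hydrogen bond breaks, a carbon-nitrogen bond breaks and a carbon-nitrogen single bond becomes a double bond; the class of this step holds steps that start from one molecule, taken from two public data sets and computed anew, that share one pattern of such changes with it. In the steps of one class the same bonds change and the same ones share an atom; the members have at most 10 non-hydrogen atoms. The reactant `C[C:4](=O)[NH:8][C@H:7](C)O` is a single open-chain molecule, a secondary amide in which N8 bears one hydrogen and links C4 to C7. C7 has four different groups on it and is a stereocentre as drawn. Three of the reacting atoms are heavy atoms of this chain, C4, N8 and C7, and the fourth is H7, which starts on C7. C7-H7 breaks and C4-H7 forms, which hands H7 across from one carbon to the other. N8-C4 breaks, and this parts the chain into two molecules. C7-N8 rises to a double bond. At the saddle point C4, H7, C7 and N8 form a ring of four atoms. One product is acetaldehyde `C[CH:4]=O`, where C4 now bears the former H7 in place of N8 and is an aldehyde carbon; the other is the imidic acid `[H]/[N:8]=[C:7](\C)O`, where C7 bears its methyl and hydroxyl groups and a double bond to N8. Measured from the minimum at the reactant end of the path, the two barriers share one level, B3LYP-D3(BJ)/def2-SVP in the gas phase, which also gave geometries and harmonic frequencies; in this class one molecule passes through the saddle point. To the electronic barrier is added the change in zero-point energy, the energy that a molecule's vibrations keep even at absolute zero. This step's barrier goes from 70.0 kcal/mol in electronic energy to 66.9 kcal/mol with zero-point energy: by -3.1 kcal/mol. -4.1 kcal/mol is the median correction over 83 of the class's steps, and -5.1 kcal/mol to -3.6 kcal/mol holds four in five of them; the step told here lies over that range. For a further step of the class: its electronic barrier less 4.1 kcal/mol, margin 1.0 kcal/mol: enough in at least four of five counted steps. The rule's answer for this step is 65.9 kcal/mol, the calculated barrier 66.9 kcal/mol; they part by 1.0 kcal/mol: inside the margin; the margin is the greater distance from the median to an end of the range, so a step past the end nearer the median may still fall inside it.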